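`[Rh+2:5]<-1<-2<-3<-4(<-[n:6]5c(c(c(OC)cn5-c5ccccc5)=O)-c5n(C)nc[cH:4]5)([O:3]C(C(C)(C)C)=[O:2])<-[c]5([c-]4([c]3([c]1([c]25C)C)C)C)C`

On the rhodium Rh5 sits N6, a ring nitrogen of a pyridazinone, and the carbon beside N6 carries a pyrazole ring in which C4 bears the hydrogen H4.

`[Rh+2:5]<-1<-2<-3<-4(<-[n:6]5c(c(c(OC)cn5-c5ccccc5)=O)-c5n(C)nc[cH:4]5)([O:3]C(C(C)(C)C)=[O:2])<-[c]5([c-]4([c]3([c]1([c]25C)C)C)C)C>>[Rh+2:5]<-1<-2<-3<-4<-5(<-[c-]6([c]1([c]4(C)[c]3(C)[c]26C)C)C)([c:4]1cnn(C)c1-c1c(c(OC)cn(-c2ccccc2)[n:6]15)=O)<-[O:3]=C([OH:2])C(C)(C)C`

In the starting complex Rh5 bears pentamethylcyclopentadienyl and pivalate. The pivalate meets the metal through O3, with O2 free, and the pyridazinone also carries a phenyl group on the nitrogen next to N6, a carbonyl oxygen and a methoxy group. At the start C4 touches Rh5, although the drawing gives no bond. The step is a carbon-hydrogen cleavage at rhodium in which a bound carboxylate takes the hydrogen. By the drawing, Rh5-C4 and H4-O2 form, and C4-H4 breaks. In the final drawing C4 and N6 both sit on Rh5 in a five-membered metallacycle, and the pivalic acid stays on the metal through O3. OrbMol v2 (a neural network potential) provided the energies and structures.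

A blind forecaster was given the kind of step, the drawing and a short note on the start, and no number. It read a piano stool under an electron-rich ring, anchored by N6, with O2 free and basic, and judged that this organised cation left little reorganisation, the barrier paying only for the final proton shift. It took C4, the electron-rich beta carbon of the pyrazole, to invite electrophilic attack by the cationic metal, which pointed to a low barrier. Against this it set the stabilising contact at the start, the bulky ring and the twist needed to bring C4 into the plane of the chelate. At the saddle it pictured the metal-carbon bond almost finished and the hydrogen roughly shared as it passed to O2 in a cyclic arrangement. For the product it saw a metallacycle fused to the pyrazole, with widened outer angles and some added strain. The strong metal-carbon bond, it reasoned, would be offset by turning anionic pivalate into a neutral acid held weakly through its carbonyl, a real loss for a cation in the gas phase, leaving the step slightly uphill.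

The calculation follows the new metal-carbon contact first. Rh5-C4 moves from 2.43 Å in the reactant form to 2.17 Å at the saddle and to 2.02 Å in the product form. The forecast of 2.17 Å for Rh5-C4 in the transition structure met the computed value. The hydrogen transfer is read on its two bonds. C4-H4 is 1.08 Å in the reactant form and 1.35 Å at the transition state, and at the transition state H4-O2 is 1.25 Å, in the product form 0.99 Å. On C4-H4 at the saddle point the forecaster offered 1.33 Å, which is 0.02 Å too short. At the transition state the angle C4-H4-O2 comes to 178°. The two anchors on the metal are followed through the same points. In the reactant form Rh5-N6 is 2.27 Å, at the transition state 2.23 Å, in the product form 2.22 Å. In the reactant form Rh5-O3 is 2.07 Å, at the saddle point 2.12 Å, in the product form 2.19 Å. The angle O3-Rh5-C4 measures 94° in the transition structure, and the angle N6-Rh5-C4 passes from 77° at the saddle to 77° in the product form.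

The energies come next. OrbMol v2 aims to copy ωB97M-V/def2-TZVPD; a small network trained at this level on like steps corrected its electronic energies. The start is the form with one carboxylate arm free, and the cost of getting there from the chelate is left out. Barriers count from the first minimum, as gas-phase electronic energy. The step crosses a 16.1 kcal/mol barrier. The path began from one starting conformer. The guess for the barrier, 10.0 kcal/mol, was 6.1 kcal/mol too low. The same points give 11.0 kcal/mol for the reverse step. Counted from the start, the final form is 5.1 kcal/mol higher. The guess for the end minus the start, 1.5 kcal/mol, turned out 3.6 kcal/mol too low. Two conditions attach to these values. Zero-point energy is not part of the electronic energies, while a hydrogen moves in this step. The complex holds one positive charge, with no counterion. This is one step of the cycle, from a complex treated as already formed.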